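`COC(=O)[c:10]1[n:2][n:6][cH:4][n:8][n:11]1.FC(F)(F)[C:5]#[CH:7]`

The ester group sits on C10 of the ring in `COC(=O)[c:10]1[n:2][n:6][cH:4][n:8][n:11]1`, and the ring nitrogens N2 and N11 stand on either side of that carbon. Across the ring, C4 carries a hydrogen, with N6 and N8 beside it. The ring has six atoms, four of them nitrogen. On the alkyne `FC(F)(F)[C:5]#[CH:7]`, C5 carries the trifluoromethyl group and C7 carries a hydrogen. The step as drawn is `COC(=O)[c:10]1[n:2][n:6][cH:4][n:8][n:11]1.FC(F)(F)[C:5]#[CH:7]>>COC(=O)[C@:10]12[N:2]=[N:6][C@H:4]([N:8]=[N:11]1)[C:5](C(F)(F)F)=[CH:7]2`.

The step drawn here, read from left to right, is a Diels-Alder reaction of an azine with an alkyne.

Two bonds form, C10-C7 and C4-C5, and no bond breaks as drawn. In the drawn adduct, N2-N6 and N11-N8 are double bonds, while C10-N2, C10-N11, N6-C4 and N8-C4 are single bonds. The triple bond C7-C5 ends up a double bond.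

The forecaster reasoned that the ester group would make the ring still poorer in electrons. The ring should supply the empty orbital and the alkyne should supply the electrons. The trifluoromethyl group should drain the alkyne and should push the barrier up. The forecaster expected C7 to be the more nucleophilic alkyne carbon (probably a mistake, as the trifluoromethyl group tends to make C7 the electrophilic end) and C10 the more electrophilic ring carbon. On the forecaster's premise, C10-C7 should form earlier than C4-C5, which should close in the same descent. The forecaster pictured one saddle with no intermediate. The forecaster argued that a weak donor should put the transition state in a central spot.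

For the calculation, the level is B3LYP-D3(BJ)/def2-SVP in the gas phase, the energies are given in electronic energy and a barrier is counted from the complex of the two partners, unless something else is named. The bond orders are of Wiberg's kind, in the IAO basis. Watch C10-C7 and C4-C5 along the stretch: once 23% of the stretch of the path in which the bonds change lies behind, the electronic energy at B3LYP-D3(BJ)/def2-SVP in the gas phase has come to 15.0 kcal/mol above the complex of the two partners; C10-C7 measures 2.41 Å (bond order 0.13), C4-C5 measures 2.41 Å (0.13).

Where does the transition state lie? 42% of the stretch of the path in which the bonds change lies before the transition state. The blind forecast that the transition state would be central does not hold: the two forming bonds have made 29% of their change in bond order at the transition state, on average: by that measure (under 40% early, over 60% late) it is early; where it lies on the way, in per cent of the stretch, is another measure.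

The height of that saddle comes out as a 20.1 kcal/mol barrier above the complex of the two partners, in electronic energy at ωB97M-V/def2-TZVP//B3LYP-D3(BJ)/def2-SVP in the gas phase. Beside it stands an 18.1 kcal/mol barrier above the complex of the two partners, in electronic energy at B3LYP-D3(BJ)/def2-SVP in the gas phase. The blind forecast of 22.0 kcal/mol for the barrier in electronic energy above the complex of the two partners at B3LYP-D3(BJ)/def2-SVP in the gas phase turned out 3.9 kcal/mol too high.

How do C10-C7 and C4-C5 compare at the transition state? At the transition state, C4-C5 and C10-C7 are about equally far along. C10-C7 reaches half of its change at 58% of the stretch of the path in which the bonds change, and C4-C5 reaches half of its change at 56% of that stretch. As to the sequence, the blind forecast that C10-C7 would change before C4-C5 along the path stays open: the calculation does not settle it. The forecast that the path would run in one stage holds: the path has a single stage.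

Back to the lengths of C10-C7 and C4-C5: once 74% of the stretch of the path in which the bonds change lies behind, the electronic energy at B3LYP-D3(BJ)/def2-SVP in the gas phase has come to 3.6 kcal/mol below the complex of the two partners; C10-C7 measures 1.85 Å (bond order 0.76), C4-C5 measures 1.80 Å (0.77). From the point at 74% of that stretch the energy has 38.9 kcal/mol yet to fall to the minimum at the product end of the path. The calculation gives a reaction energy of -42.5 kcal/mol between the minima at the two ends of the path, in electronic energy at B3LYP-D3(BJ)/def2-SVP in the gas phase.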